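`[CH2:2]=[N+:7]=[N-:8].c1ccc([C:9](c2ccccc2)=[S:4])cc1`

Ring to keep in view: the reacting atoms C2, N7, N8, C9 and S4 form a ring of five atoms at the saddle point of `[CH2:2]=[N+:7]=[N-:8].c1ccc([C:9](c2ccccc2)=[S:4])cc1>>c1ccc([C:9]2(c3ccccc3)[N:8]=[N:7][CH2:2][S:4]2)cc1`. As drawn, from left to right, this step is a 1,3-dipolar cycloaddition of a diazo compound to a thiocarbonyl group. The other way round in which these two partners could join is not computed here, so this calculation says nothing on which way round is preferred.

One partner, `[CH2:2]=[N+:7]=[N-:8]`, is diazomethane, a chain of three atoms. C2 stands at one end and carries two hydrogens, N7 stands in the middle with the formal plus charge, and N8 stands at the other end with the formal minus charge. The other partner, `[S:4]=[C:9](c1ccccc1)c1ccccc1`, is thiobenzophenone. Its C9 carries two phenyl rings and a double bond to S4, and S4 is bonded to nothing else. Two bonds form. C2-S4 forms between the methylene end of the diazo unit and the sulfur. N8-C9 forms between the terminal nitrogen and the thiocarbonyl carbon. C2-N7 drops to a single bond. S4-C9 drops to a single bond as well. New in the product, `c1ccc([C:9]2(c3ccccc3)[N:8]=[N:7][CH2:2][S:4]2)cc1`, is the ring closed by those two new bonds, and the formal charges on N7 and N8 are gone. C9 now bears sulfur, nitrogen and its two phenyl rings, while C2 bears sulfur, nitrogen and its two hydrogens.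

The two barriers are taken from the separated molecules; one level serves throughout, B3LYP-D3(BJ)/def2-SVP in the gas phase, for geometries and harmonic frequencies too; in this class two molecules meet at the saddle point. Zero-point energy is what a molecule's vibrations keep at absolute zero; a barrier takes in its change from starting point to saddle point. The correction of +1.4 kcal/mol carries this step's electronic barrier, 2.9 kcal/mol, to the barrier with zero-point energy, 4.3 kcal/mol. In the 47 steps counted for this class the median correction is +1.4 kcal/mol, four in five from +1.0 kcal/mol to +1.9 kcal/mol; this step's correction lies inside that range. With 1.4 kcal/mol added, the electronic barrier met the barrier with zero-point energy within 0.5 kcal/mol in at least four of five counted steps; the same serves for a further step of the class. Here: 2.9 kcal/mol plus 1.4 kcal/mol makes 4.3 kcal/mol, against 4.3 kcal/mol computed: 0.0 kcal/mol apart, inside the margin.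

How often such an estimate holds was counted on some computed cases of the class; for further cases it may hold less often.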